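`CO/[C:2](=[N:3]\C)[N-:1][N+:6]#[C:9]c1ccc(C)cc1`

The one bond to be made is C9-N3, and none has to be broken outright: `CO/[C:2](=[N:3]\C)[N-:1][N+:6]#[C:9]c1ccc(C)cc1>>CO[c:2]1[n:3](C)[c:9](-c2ccc(C)cc2)[n:6][n:1]1`. The step drawn here, read from left to right, is a ring closure of an N-imidoyl nitrile imine to a 4H-1,2,4-triazole. The reactant is an open chain of five atoms, running N3, C2, N1, N6, C9. C2 carries a methoxy group and is double-bonded to N3, and N3 carries a methyl group. C2 is singly bonded to N1, which bears the formal negative charge. N1 is joined to N6, which bears the formal positive charge and is triple-bonded to C9. C9 carries a para-tolyl group. The two formal charges cancel, and the molecule as a whole is neutral. N3 and C9 are the two ends of the chain, and the new bond joins them. With the product written in localised bonds, C2-N3 drops to a single bond and N1-C2 rises to a double bond. C9-N6, triple in the reactant, is drawn double in the product. What is new in `CO[c:2]1[n:1][n:6][c:9](-c2ccc(C)cc2)[n:3]1C` is a five-membered ring, closed by C9-N3 and carrying no formal charges: N3 now bears the methyl group and two ring carbons, C2 bears the methoxy group, and C9 bears the para-tolyl group. The geometries come from B3LYP-D3(BJ)/def2-SVP; the barriers, electronic energies in the gas phase, count from the reactant at its lowest located minimum. This step's barrier reads 7.3 kcal/mol at B3LYP/def2-SVP and 5.7 kcal/mol at B3LYP-D3(BJ)/def2-SVP, a move by -1.6 kcal/mol. In its class 65 steps are computed alike, median move -1.5 kcal/mol; the middle eight tenths reach from -1.7 kcal/mol to -1.1 kcal/mol: this step lies inside that span. Take what B3LYP/def2-SVP gives for the barrier of a next step computed alike, add the class's median, and the result estimates the B3LYP-D3(BJ)/def2-SVP barrier within an allowance of 0.4 kcal/mol: among the steps counted the allowance covered eight of ten or more. Before anything is added, this step's two barriers stand 1.6 kcal/mol apart; the sum with the median, 5.8 kcal/mol, is 0.1 kcal/mol off, within the allowance. This step is one of the 65 steps counted.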